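The chloro member: `Cl[C:9]1=[CH:8][CH2:2][C:6](=[O:5])[CH2:3]1>>[O+:5]#[C-:6].Cl[C:9]([CH:8]=[CH2:2])=[CH2:3]`. The pentafluorophenyl member: `Fc1c(F)c(F)c([C:9]2=[CH:8][CH2:2][C:6](=[O:5])[CH2:3]2)c(F)c1F>>[O+:5]#[C-:6].Fc1c(F)c(F)c([C:9]([CH:8]=[CH2:2])=[CH2:3])c(F)c1F`. Taken from left to right as drawn, the one reaction is a cheletropic loss of carbon monoxide from a cyclic ketone to a diene and so is the other.

One group separates the two: C9 bears a chlorine atom in the chloro member and a pentafluorophenyl ring in the pentafluorophenyl member. Left-hand side of each reaction: one molecule, a five-membered cyclic ketone with one double bond in the ring. Going round that ring: C6 carries O5 and is bonded to the methylene carbons C2 and C3, C2 is bonded to C8, C3 is bonded to C9, and the double bond C8-C9 closes the ring. Right-hand side of each reaction: two molecules, carbon monoxide made up of C6 and O5, and an open-chain diene with the carbon chain C3, C9, C8, C2.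

The bond changes are the same for both members. C2-C6 breaks. C3-C6 breaks. C2-C8 rises to a double bond. C9-C3 rises to a double bond. C8-C9 drops to a single bond. C6-O5 is drawn double on the left-hand side and triple on the right-hand side.

Now the group. On the left-hand side it sits on C9, an atom of the ring double bond and a direct neighbour of C3, the carbon that loses its bond to C6. On the right-hand side it sits on C9 as well, an inner carbon of the diene, bonded to C3 and C8. In both members, then, the group stands directly on an atom whose bonds change.

Lower means more negative or less positive, and a lower member is named only where the two differ by more than 1.0 kcal/mol; a reaction energy is, for both members, the difference between the separate, relaxed molecules of the two sides, left-hand side subtracted from right-hand side; at neither level is a structure relaxed again: reactants and products stand as optimised at B3LYP-D3(BJ)/def2-SVP; neither the kind of energy nor the medium changes: each number is an electronic reaction energy in the gas phase. The reaction energies at B3LYP/def2-SVP are 25.2 kcal/mol (the chloro member) and 28.7 kcal/mol (the pentafluorophenyl member); the difference comes to 3.5 kcal/mol, and the lower value belongs to the chloro member. For the reaction energy at B3LYP-D3(BJ)/def2-SVP the calculation returns 28.3 kcal/mol for the chloro member and 31.3 kcal/mol for the pentafluorophenyl member; the two differ by 3.0 kcal/mol, with the chloro member the lower. The pentafluorophenyl member's reaction energy less the chloro member's equals the energy of an exchange on paper, in which the pentafluorophenyl member's reaction runs forwards and the chloro member's backwards. From B3LYP/def2-SVP to B3LYP-D3(BJ)/def2-SVP, +3.1 kcal/mol is the shift of the chloro member's reaction energy and +2.6 kcal/mol that of the pentafluorophenyl member's; that takes the difference from +3.5 kcal/mol to +3.0 kcal/mol: a change of 0.5 kcal/mol. For this class the count runs over 320 pairs, which draw on 264 reactions: the median shift of a reaction energy is 3.9 kcal/mol in size, the median change of a difference 0.2 kcal/mol; eight in ten differences change by 0.4 kcal/mol or less; for the 192 pairs that can be ranked at B3LYP/def2-SVP, the ranking at B3LYP-D3(BJ)/def2-SVP is the same in 178, reversed in none and too close to call in 14; that count includes this pair. If a further pair from the class is to be judged, the difference at B3LYP-D3(BJ)/def2-SVP can be put equal to the one at B3LYP/def2-SVP, a rule that is off by 0.4 kcal/mol or less eight times out of ten; of the 192 ranked pairs the ranking survives in 178; the 0.2 kcal/mol of a difference compares with 3.9 kcal/mol for a reaction energy on its own: at least double; whether either level is right in itself, these counts do not say. The rule, applied to this pair, misses by 0.5 kcal/mol, outside the 0.4 kcal/mol allowed; the ranking is the same both times: the chloro member lies lower at B3LYP/def2-SVP and at B3LYP-D3(BJ)/def2-SVP.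

How often such an estimate holds was counted on some computed cases of the class; for further cases it may hold less often.

With the geometries unchanged, a better level, ωB97M-V/def2-TZVP, gives reaction energies of +24.0 kcal/mol for the chloro member and +25.2 kcal/mol for the pentafluorophenyl member.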